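`C=[CH:3][NH:9][C:6](=O)[NH2:4]`

The ring of reacting atoms at the saddle point has four members, C3, N9, C6 and N4, in `C=[CH:3][NH:9][C:6](=O)[NH2:4]>>O=[C:6]=[NH:9].C=[CH:3][NH2:4]`. The class of this step gathers steps that start from one molecule, drawn from a public data set and recomputed at one level, in each of which, as here, a carbon-nitrogen bond forms, two carbon-nitrogen bonds break and a carbon-nitrogen single bond becomes a double bond. The class takes in which changing bonds share an atom and leaves out all else in a structure; in size the members go up to 10 non-hydrogen atoms. The reactant is a urea with a vinyl group on one nitrogen. C3 is the inner vinyl carbon: it carries one hydrogen, a double bond to the methylene end and a single bond to N9. N9 is the inner nitrogen, with one hydrogen, and it links C3 to C6. C6 is the carbonyl carbon, double-bonded to its oxygen and single-bonded to both nitrogens. N4 is the terminal amino nitrogen, with two hydrogens, and C6 is its only bonded heavy atom. The reactant is an open chain as drawn, and so are both products. All three species are drawn neutral. C6-N4 breaks and N4-C3 forms. N9-C3 breaks too, and N9-C6 rises to a double bond. The products are two molecules: isocyanic acid, in which C6 now bears a double bond to N9 beside its double bond to oxygen, and vinylamine, in which the vinyl carbon C3 now bears N4 and its two hydrogens. In this class one molecule passes through the saddle point; level, geometries and harmonic frequencies: B3LYP-D3(BJ)/def2-SVP, gas phase; both barriers count from the minimum at the reactant end of the path. No vibration is ever at rest; what all of them keep at absolute zero is the zero-point energy, and its change enters the barrier. A correction of -2.2 kcal/mol leads from this step's barrier of 74.8 kcal/mol in electronic energy to 72.6 kcal/mol with zero-point energy. Among 156 steps of this class the correction runs from -3.6 kcal/mol to -1.6 kcal/mol in four cases of five, with -2.5 kcal/mol as its median; the step told here lies inside that range. On a further step of the class take 2.5 kcal/mol off the electronic barrier and keep a margin of 1.1 kcal/mol: that held in at least four of five counted steps. Here: 74.8 kcal/mol less 2.5 kcal/mol leaves 72.3 kcal/mol, against 72.6 kcal/mol computed: 0.3 kcal/mol apart, inside the margin.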